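`Cl[C:4]([CH:7]=[C:5]=[O:9])=[O:1].Cl[C:10]#[CH:6]`

Look first at what is drawn. The chloro member carries a chlorine on C4, the carbonyl carbon that holds O1, and the whole reaction reads `Cl[C:4]([CH:7]=[C:5]=[O:9])=[O:1].Cl[C:10]#[CH:6]>>Cl[c:4]1[cH:7][c:5](=[O:9])[cH:6][c:10](Cl)[o:1]1`. The trifluoromethyl member has the same skeleton, `[O:9]=[C:5]=[CH:7][C:4](=[O:1])C(F)(F)F`, with the trifluoromethyl group on C4 in place of that chlorine. The other molecule, `[CH:6]#[C:10]Cl`, is the same in both: C10 holds a chlorine and C6 a hydrogen. Two new bonds close the ring, O1-C10 and C5-C6. The chloro product, `[O:9]=[c:5]1[cH:7][c:4](Cl)[o:1][c:10](Cl)[cH:6]1`, is a six-membered ring. The one change therefore stands on C4, an atom that takes part in neither new bond. Its neighbour O1 is one end of a new bond, and the ketene carbon C5 stands beyond C7, at the other end of the chain.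

From the structures the forecaster reasoned that the barrier would hang chiefly on how electrophilic C5 would be. The forecaster argued that the trifluoromethyl group would pull density out through the conjugated chain with no lone pairs to give back. It reasoned that the chlorine on C4 would also withdraw, but that its lone pairs would give density back. The forecaster thought that this donation would work against C5-C6. It expected the trifluoromethyl member to have the lower barrier, and it guessed a figure for the gap.

Energies are given in electronic energy at ωB97M-V/def2-TZVP//B3LYP-D3(BJ)/def2-SVP in the gas phase, unless something else is named, and a barrier is counted from the separated molecules. The blind forecast that the trifluoromethyl member would have the lower barrier holds: the barrier in electronic energy above the separated molecules at ωB97M-V/def2-TZVP//B3LYP-D3(BJ)/def2-SVP in the gas phase for the trifluoromethyl member, 21.2 kcal/mol, is lower than that for the chloro member, 24.0 kcal/mol. As for the size of the gap, the blind forecast of 1.5 kcal/mol for the gap by which the trifluoromethyl member would lie below the other, both barriers taken in electronic energy above the separated molecules at ωB97M-V/def2-TZVP//B3LYP-D3(BJ)/def2-SVP in the gas phase, came out 1.3 kcal/mol too small, which counts as a hit. The barrier in electronic energy above the separated molecules at ωB97M-V/def2-TZVP//B3LYP-D3(BJ)/def2-SVP in the gas phase of the trifluoromethyl member lies 2.8 kcal/mol below that of the chloro member.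

Now the two transition states, one bond at a time. Charges are IAO charges and bond orders are Wiberg bond orders in the IAO basis, at B3LYP-D3(BJ)/def2-SVP. The group on C4 is a neighbour of O1. The bond to ask about now is O1-C10. O1-C10 at the transition state of the chloro member, 2.44 Å, is longer than that bond at the transition state of the trifluoromethyl member, 2.34 Å. At the other new bond, C5-C6 at the transition state of the chloro member, 1.85 Å, is shorter than that bond at the transition state of the trifluoromethyl member, 2.00 Å. Within each member the two bonds can be set against each other: C5-C6 is further along than O1-C10 at the transition state of the chloro member, and at the transition state of the trifluoromethyl member, C5-C6 is further along than O1-C10. As for the place on the path, the transition state is early in both members.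

The charges come next, starting at the ends of C5-C6. The charge on C5 at the transition state of the trifluoromethyl member, 0.44 e, is more positive than that at the transition state of the chloro member, 0.40 e, and the charge on C6 at the transition state of the trifluoromethyl member, -0.26 e, is more negative than that at the transition state of the chloro member, -0.23 e. For the atoms of the other new bond, the two members are about the same in the charge on O1 and the charge on C10, all at the transition state.

That leaves the place where the step ends, the pyranone ring in each member. Between the two sides of the reaction, the reaction energy in electronic energy between the separate, relaxed molecules of the two sides at ωB97M-V/def2-TZVP//B3LYP-D3(BJ)/def2-SVP in the gas phase for the chloro member, -51.1 kcal/mol, is higher than that for the trifluoromethyl member, -61.4 kcal/mol.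

And the C5-C6 distance at the transition state: does it go along with the barrier?

In this pair the lower barrier in electronic energy above the separated molecules at ωB97M-V/def2-TZVP//B3LYP-D3(BJ)/def2-SVP in the gas phase goes with the longer C5-C6 distance at the transition state.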